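`CO[C:9]1=[CH:4][C@H:5](c2ccccc2)[S:8](=O)(=O)[CH2:3]1>>CO[C:9](/[CH:4]=[CH:5]/c1ccccc1)=[CH2:3].O=[S:8]=O`

`N#CC[C:9]1=[CH:4][C@H:5](c2ccccc2)[S:8](=O)(=O)[CH2:3]1>>N#CC[C:9](/[CH:4]=[CH:5]/c1ccccc1)=[CH2:3].O=[S:8]=O`

Each of the two reactions drawn here, read from left to right, is a cheletropic loss of sulfur dioxide from a 3-sulfolene to a diene.

The ring and the bonds that change are common to the methoxy member and the cyanomethyl member. Each starting molecule is a five-membered ring of four carbon atoms and one sulfur atom, with two oxygen atoms on the sulfur and one carbon-carbon double bond in the ring. Around the ring the labelled atoms run C3, C9, C4, C5, S8, and S8 is bonded back to C3. C3 is a methylene carbon, C4 bears one hydrogen, and C5 bears one hydrogen and a phenyl group. In both members C5-S8 breaks and C3-S8 breaks, which removes both links between S8 and the carbon chain. No new bond joins atoms that were apart. Along the chain of C3, C9, C4 and C5, C4-C9 drops to a single bond, C5-C4 rises to a double bond and C9-C3 rises to a double bond.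

The one group that is changed sits on C9: the methoxy member carries a methoxy group there, bound through its oxygen, and the cyanomethyl member a cyanomethyl group, bound through its methylene carbon. C9 has no bond to S8 and stands next to C3, an atom that loses a bond. Each member gives sulfur dioxide, which holds S8 and its two oxygen atoms, and an open-chain diene with a terminal methylene at C3, the member's group on C9 and the phenyl group on C5.

Which barrier is the lower is said only for gaps over 1.0 kcal/mol; the energies at both levels rest on the geometries optimised at B3LYP-D3(BJ)/def2-SVP; the two barriers have the same kind of zero: the reactant at its lowest located minimum; the numbers compared are electronic energies in the gas phase.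

At B3LYP/def2-SVP, the methoxy member has a barrier of 15.8 kcal/mol and the cyanomethyl member one of 14.4 kcal/mol; between the two lies a gap of 1.4 kcal/mol, the cyanomethyl member being the lower.

The methoxy member comes to a barrier of 17.0 kcal/mol at B3LYP-D3(BJ)/def2-SVP, the cyanomethyl member to one of 15.5 kcal/mol, a gap of 1.5 kcal/mol with the cyanomethyl member as the lower.

The methoxy member's barrier moves by +1.2 kcal/mol from B3LYP/def2-SVP to B3LYP-D3(BJ)/def2-SVP, the cyanomethyl member's by +1.1 kcal/mol: the gap (the cyanomethyl member's barrier less the methoxy member's) goes from -1.4 kcal/mol to -1.5 kcal/mol and so moves by 0.1 kcal/mol.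

Over 438 counted pairs, made of 294 reactions of this class, a gap moves by 0.5 kcal/mol in the median where a barrier moves by 0.6 kcal/mol (sizes alone), and by 1.1 kcal/mol or less in eight pairs of ten; the order that is called at B3LYP/def2-SVP, in 287 pairs, stands at B3LYP-D3(BJ)/def2-SVP in 233, is turned round in none and is too close to call in 54; this pair is among those counted.

Where a further pair of the class comes in, take the gap at B3LYP/def2-SVP as the estimate of the gap at B3LYP-D3(BJ)/def2-SVP, usually to within 1.1 kcal/mol; the barriers themselves move somewhat further: 0.6 kcal/mol in the median against 0.5 kcal/mol, less than twice as far; none of these numbers says how accurate either level is.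

For this pair the gap's move is 0.1 kcal/mol: within the 1.1 kcal/mol that covers eight cases of ten; the cyanomethyl member has the lower barrier at B3LYP/def2-SVP and at B3LYP-D3(BJ)/def2-SVP alike: the order holds.

How often such an estimate holds was counted on some computed cases of the class; for further cases it may hold less often.

B3LYP-D3(BJ)/def2-SVP puts the barriers too low: on the same geometries ωB97M-V/def2-TZVP gives 29.9 kcal/mol for the methoxy member and 29.1 kcal/mol for the cyanomethyl member.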